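`CO/[CH:1]=[CH:9]/[CH:7]=[CH:6]/CCC/[CH:8]=[CH:2]/C`

A methoxy group sits on C1 and a methyl group sits on C2. A chain of three methylene groups, the tether, links C6 to C8. C1 is double-bonded to C9, C7 is double-bonded to C6, and C8 is double-bonded to C2. The step as drawn is `CO/[CH:1]=[CH:9]/[CH:7]=[CH:6]/CCC/[CH:8]=[CH:2]/C>>CO[C@H:1]1[C@@H:2](C)[C@@H:8]2CCC[C@H:6]2[CH:7]=[CH:9]1`. The step drawn here, read from left to right, is an intramolecular Diels-Alder reaction. Two bonds form, C6-C8 and C1-C2. C7-C9 rises to a double bond, while C6-C7, C9-C1 and C8-C2 drop to single bonds. The product holds a six-membered ring fused to a five-membered ring.

The forecaster expected the path to run in one stage, since it saw no strong push-pull pairing and the tether should keep C8 and C2 near C6. The forecaster reasoned that the tether would draw C6 and C8 together. The methoxy and methyl groups on C1 and C2 should hold C1-C2 back, and the forecaster concluded that C6-C8 would change before C1-C2. The forecaster judged that a strongly exothermic reaction would have a central transition state. The forecaster thought that an unactivated C8-C2 double bond and a trans ring fusion closed through the tether would both raise the barrier.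

In what follows, unless the sentence names something else, read every energy as electronic energy at B3LYP-D3(BJ)/def2-SVP in the gas phase and every barrier as measured from the minimum at the reactant end of the path. Throughout, bond orders are Wiberg bond orders in the IAO basis.

Where on the path does the transition state lie? The transition state comes at 47% of the stretch of the path in which the bonds change. For C6-C8 and C1-C2, 47% of the way along the stretch of the path in which the bonds change, the electronic energy at B3LYP-D3(BJ)/def2-SVP in the gas phase lies 21.8 kcal/mol above the minimum at the reactant end of the path; C6-C8 measures 2.14 Å (bond order 0.40), C1-C2 measures 2.33 Å (0.33). On the position of the saddle point, the blind forecast that the transition state would be central does not hold: early or late is judged here by the bond orders: on average the two forming bonds have come 38% of their way at the transition state (early under 40%, late over 60%), which makes it early; the place on the way, in per cent of the stretch, is a second measure.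

How high is the barrier? The calculation gives a barrier of 26.2 kcal/mol at ωB97M-V/def2-TZVP//B3LYP-D3(BJ)/def2-SVP in the gas phase, in electronic energy, above the minimum at the reactant end of the path. Beside it stands a barrier of 21.8 kcal/mol at B3LYP-D3(BJ)/def2-SVP in the gas phase, in electronic energy, above the minimum at the reactant end of the path. The blind forecast of 27.0 kcal/mol for the barrier in electronic energy above the minimum at the reactant end of the path at B3LYP-D3(BJ)/def2-SVP in the gas phase was 5.2 kcal/mol too high.

Do C6-C8 and C1-C2 change together or one after the other? C6-C8 reaches half of its change at 53% of the stretch of the path in which the bonds change, and C1-C2 reaches half of its change at 57% of that stretch. Concerning the sequence, the blind forecast that C6-C8 would change before C1-C2 along the path stays open: the calculation does not settle it. The forecast that the path would run in one stage holds: the path runs in one stage.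

The next point to read is again at C6-C8 and C1-C2: 77% of the way along the stretch of the path in which the bonds change, the electronic energy at B3LYP-D3(BJ)/def2-SVP in the gas phase lies 6.0 kcal/mol above the minimum at the reactant end of the path; C6-C8 measures 1.79 Å (bond order 0.82), C1-C2 measures 2.03 Å (0.72). At 77% of that stretch the path is not yet at its end: the energy there lies 30.8 kcal/mol above the minimum at the product end of the path. The whole step has a reaction energy of -24.8 kcal/mol at B3LYP-D3(BJ)/def2-SVP in the gas phase, in electronic energy, between the minima at the two ends of the path.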